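I begin with what is drawn: `c1cc(oc1/[CH:3]=[CH:8]/C(/C=C(O)/C=C/c1oc(C)cc1)=O)C.[CH:1]1[CH:4]=[CH:6]C[CH:9]=1>>[CH:4]1=[CH:1][C@@H:9]2[C@@H:8](C(/C=C(/C=C/c3oc(cc3)C)O)=O)[C@H:3](c3ccc(o3)C)[C@H:6]1C2`. I read the labels on the left. In the substrate, C8 is bonded to the ketone carbon and C3 carries a furan ring with a methyl group. The other arm of the substrate, with its enol and second furan ring, looks the same on both sides of the arrow. In the cyclopentadiene, C6 and C9 are the ends of the diene, and C4 and C1 are its middle. A methylene carbon joins C6 and C9 on both sides of the arrow.

Now I read the right side. C3-C6 forms. C8-C9 forms. C3-C8 becomes a single bond. C6-C4 and C1-C9 each drop to a single bond. C4-C1 becomes double.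

As drawn, the step is a Diels-Alder reaction.

Before any number, I take the forecast. The forecaster was given the structures, the changing bonds, the method and what was asked, and no number. The forecaster reasoned that the ketone would make C3 the electrophilic end. It expected the diene end C6 to attack there first, so C3-C6 should be the shorter new bond. The forecaster argued that the furan ring would donate into C3 and reduce its electrophilicity. The forecaster reasoned that no Lewis acid or protonation would sharpen the polarisation, and it expected only moderate asynchrony.

Then the forecaster turned to the barrier. It reasoned that cyclopentadiene would be a reactive diene and the enone a reasonable dienophile. It thought this pairing alone would allow an easy reaction. The forecaster argued that substitution across the double bond would work against that. It expected the reaction to cost the extended conjugation between the furan ring and the enone. The forecaster reasoned that close contact between the large flat substrate and the diene would stabilise the partners and add to the barrier. It expected some of that contact to remain at the saddle point. The forecaster concluded with one value for the barrier and one for each new bond.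

Now I need an energy. Both geometries and energies were computed with OrbMol v2, which is a neural network potential. The potential was fitted to ωB97M-V/def2-TZVPD. A small network taught on similar steps at the potential's target DFT level corrected both geometries and energies. Gas-phase electronic energy is meant, measured from the partners' complex.

I go to the height of the saddle point. The calculation finds a 22.2 kcal/mol barrier. The blind forecast of 22.0 kcal/mol for the barrier came out 0.2 kcal/mol too low. For the step as a whole, I note an energy change of -17.3 kcal/mol between the path's two minima. A single conformer and arrangement of the partners was followed, and a lower one may exist.

Next I look at the bonds themselves. Charges and Wiberg bond orders come from GFN2-xTB. The saddle point shows a bond order of 0.32 for C3-C6 in the transition state and a bond order of 0.31 for C8-C9. The double bond of the enone arm shows a bond order of 1.40 for C3-C8. In the cyclopentadiene ring I read a bond order of 1.46 for C6-C4, a bond order of 1.40 for C4-C1 and a bond order of 1.46 for C1-C9.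

I set the product beside that picture. Its geometry has C3-C6 at 1.57 Å at the product end of the path and C8-C9 at 1.57 Å at the path's product end.

Back at the saddle point, I take the distances one at a time. The computed structure has C3-C6 measuring 2.20 Å at the saddle point. The forecast of 2.17 Å for C3-C6 lay 0.03 Å too short. I turn to the other new bond and read C8-C9 at 2.20 Å at the saddle. The guess of 2.34 Å for C8-C9 was 0.14 Å too long.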